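Student: In `C1CC1[N+:5](=[CH2:1])[O-:9].N#C/[CH:6]=[CH:8]\C#N>>N#C[C@@H:6]1[CH2:1][N:5](C2CC2)[O:9][C@@H:8]1C#N`, which bonds have to be made and broken to get from the two molecules on the left to the one on the right?

Tutor: C1-C6 and O9-C8 are the two bonds to make. The step drawn here, read from left to right, is a 1,3-dipolar cycloaddition of a nitrone to an alkene. On the left stands the nitrone `[CH2:1]=[N+:5]([O-:9])C1CC1`. Its C1 is a methylene end, double-bonded to N5; N5 bears the formal positive charge and the cyclopropyl group, and O9 bears the formal negative charge. Beside it stands the alkene `N#C/[CH:6]=[CH:8]\C#N`, with a double bond between C6 and C8. Each of these two carbons bears one cyano group and one hydrogen, and the two cyano groups are cis as drawn. On the right stands one neutral molecule, `N#C[C@@H:6]1[CH2:1][N:5](C2CC2)[O:9][C@@H:8]1C#N`. The new bond C1-C6 joins the methylene end of the nitrone to one alkene carbon, and the new bond O9-C8 joins the oxygen to the other. No bond between labelled atoms is lost outright in the drawing. C1-N5 drops to a single bond, and C6-C8 drops to a single bond. The product's ring has five atoms, with nitrogen and oxygen as neighbours in it. C6 and C8 are now stereocentres, and their cyano groups stand cis on that ring. Geometries, harmonic frequencies and energies are all computed at B3LYP-D3(BJ)/def2-SVP in the gas phase; the two reaction energies told here are taken between the separate, relaxed molecules of the two sides, as the product side's energy less the reactant side's; the class is one in which two molecules become one. This step's reaction energy: -25.1 kcal/mol in electronic energy, -21.3 kcal/mol with zero-point energy; the correction is +3.8 kcal/mol. Every vibration keeps some energy even at absolute zero, its zero-point energy; two molecules end as one, so free motion has turned into further vibrations, and the product side holds more zero-point energy. Class aside, over 22,029 computed steps in which two molecules become one, none larger than 28 non-hydrogen atoms, the middle one of the corrections is +4.5 kcal/mol; four in five stay between +3.4 kcal/mol and +5.6 kcal/mol; where no class is known, add 4.5 kcal/mol to the electronic reaction energy and keep a margin of 1.1 kcal/mol. That margin comes from the classes counted, most of them cycloadditions, and holds less often outside them. Among 494 counted steps of this class the median correction is +4.2 kcal/mol; +3.6 kcal/mol to +4.7 kcal/mol holds four in five; this step lies inside that range. For a further step of the class: add 4.2 kcal/mol to its electronic reaction energy to obtain the one with zero-point energy; margin 0.6 kcal/mol, that range's farthest reach from its median; neither margin says how accurate a reaction energy is at this level: each measures the spread of the correction. This step by the coarser rule: -20.6 kcal/mol, against -21.3 kcal/mol from the calculation, a gap of 0.7 kcal/mol, inside that rule's margin of 1.1 kcal/mol. By the class's median, -25.1 kcal/mol plus 4.2 kcal/mol, the estimate for this step is -20.9 kcal/mol: a gap of 0.4 kcal/mol to the computed -21.3 kcal/mol, inside the class's margin of 0.6 kcal/mol; the nearer estimate is the class's.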